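Two bonds have to be made in `FC(F)[C:1]#[N+:7][S-:4].CO[C@@H](C)[CH:5]=[O:2]>>CO[C@@H](C)[C@H:5]1[C:1](C(F)F)=[N:7][S:4][O:2]1`: C1-C5 and S4-O2. As drawn, from left to right, this step is a 1,3-dipolar cycloaddition of a nitrile sulfide to a carbonyl group. This way round is one of two ways in which these two partners could add; calculation alone does not settle which way such partners take in an experiment. The nitrile sulfide `FC(F)[C:1]#[N+:7][S-:4]` is drawn as the chain of C1, N7 and S4: C1 is triply bonded to N7, N7 bears a formal positive charge, and S4 bears a formal negative charge. C1 also carries a difluoromethyl group. The aldehyde `CO[C@@H](C)[CH:5]=[O:2]` has C5 doubly bonded to O2; C5 also carries one hydrogen and a stereocentre carbon that bears a methoxy group, a methyl group and a hydrogen. C1-C5 joins the carbon end of the nitrile sulfide to the carbonyl carbon, and S4-O2 joins its sulfur end to the carbonyl oxygen. No bond is drawn as broken. C5-O2 drops to a single bond. C1-N7 is drawn as a double bond in the product `CO[C@@H](C)[C@@H:5]1[O:2][S:4][N:7]=[C:1]1C(F)F`, in which both formal charges are gone. This product contains a five-membered ring of C5, C1, N7, S4 and O2, and C5 is a new stereocentre. Nothing was optimised in a solvent model: the gas-phase geometries are kept, and the energy in such a model is computed on them as they are; the level is B3LYP-D3(BJ)/def2-SVP throughout, and the kind of energy is electronic; barriers are heights above the separated molecules. The barrier of this step is 5.9 kcal/mol in the gas phase, 7.7 kcal/mol in a conductor-like polarizable continuum model of toluene, a shift of +1.8 kcal/mol with the change of medium. In the class as counted, 52 steps, this change of medium moves the barrier by +1.9 kcal/mol in the median; +1.2 kcal/mol to +2.7 kcal/mol covers eight of ten steps; this step, itself not counted, lies within that span; the remark given above for this step is of the kind for which most steps were kept out of such counts. When a further step of the class is taken up, the class's rule gives that step's barrier in the conductor-like model of toluene as the one in the gas phase plus 1.9 kcal/mol, in most cases within 0.8 kcal/mol (so far does the span reach from its median); the margin tells how well the one medium's barrier can stand in for the other's, nothing on the continuum model's accuracy. Carried out on this step, the rule gives 5.9 kcal/mol plus 1.9 kcal/mol, that is 7.8 kcal/mol; computed in the conductor-like model of toluene, the barrier is 7.7 kcal/mol, a distance of 0.1 kcal/mol, inside the margin; with nothing added the gap would be 1.8 kcal/mol.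

How often such an estimate holds was counted on some computed cases of the class; for further cases it may hold less often.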